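Start with the ring of reacting atoms at the saddle point, five of them, and take the reaction as drawn to name them: `C/[CH:4]=[N+:1](/C)[O-:8].NC(=O)[CH:7]=[CH2:6]>>C[C@H:4]1[N:1](C)[O:8][C@H:7](C(N)=O)[CH2:6]1`. As drawn, from left to right, this step is a 1,3-dipolar cycloaddition of a nitrone to an alkene.

What do you have on the left? The nitrone `C/[CH:4]=[N+:1](/C)[O-:8]` has a double bond C4-N1. C4 carries a methyl group and a hydrogen. N1 carries a methyl group and the formal positive charge, and O8, bonded to N1 alone, carries the formal negative charge. The alkene `NC(=O)[CH:7]=[CH2:6]` has its double bond at C6-C7: C6 is a methylene end, and C7 carries a hydrogen and the carbamoyl group. Which atoms meet? C4 meets C6, and O8 meets C7, and you can read the ring at the saddle point as C4, N1, O8, C7, C6. The shape there is endo, and the carbonyl of the carbamoyl group lies s-cis to the reacting double bond C6-C7. Two bonds form: C4-C6 and O8-C7. C4-N1 drops to a single bond, and C6-C7 drops to a single bond too. And what is new in the product `C[C@@H:4]1[CH2:6][C@@H:7](C(N)=O)[O:8][N:1]1C`? It has a saturated ring with no formal charges, in which C4 bears the methyl group, C7 bears the carbamoyl group, and C6 is a ring methylene.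

Measured from the separated molecules, the two barriers share one level, B3LYP-D3(BJ)/def2-SVP, which also gave geometries and harmonic frequencies; each gas counts as ideal, 1 atm, 298.15 K; in this class two molecules meet at the saddle point. To reach a free energy of activation the electronic barrier is corrected for zero-point energy, for thermal enthalpy and, through minus the temperature times its change, for entropy. In free energy the barrier of this step reads 18.2 kcal/mol, in electronic energy 2.6 kcal/mol: they differ by the correction, +15.6 kcal/mol. Two molecules become one unit at the saddle point, so free motion turns into vibration: the entropy term alone comes to +14.5 kcal/mol. +14.6 kcal/mol is the median correction over 318 of the class's steps, and +13.6 kcal/mol to +15.5 kcal/mol holds four in five of them; the step told here lies over that range. With only the electronic barrier of a further step in hand: add 14.6 kcal/mol, keep 1.0 kcal/mol as margin; at least four of five counted steps lay inside. This step's own sum, 17.2 kcal/mol, misses the computed 18.2 kcal/mol by 1.0 kcal/mol: inside the margin; the margin is the longer of that range's two sides from the median, so a step beyond the end nearer the median can still lie inside it.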